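Let us put the step on the board and look at it for a while: `CC(C)(C)O[C@@:4](Oc1ccccc1)([N@@H+:5](Cc1ccc(O)cc1)[C@H]1CO[C@H](C(c2ccccc2)c2ccccc2)C1)[O-:10].c1[c:2]([nH:9]ccc1)=[O:6]>>c1cccc(O[C@@:4]([N:5]([C@H]2CO[C@H](C(c3ccccc3)c3ccccc3)C2)Cc2ccc(O)cc2)(OC(C)(C)C)[OH:10])c1.c1[c:2]([n:9]ccc1)[OH:6]`.

The forecaster thought of the charges before anything else: an alkoxide at O10 and a protonated amine at N5, both bonded to the same carbon. It judged those separated charges very unfavourable in the gas phase.

Now let us read the board ourselves. C4 carries a tert-butoxy group, a phenoxy group, O10 and N5. N5 bears H5, and the pyridone has H9 on its ring nitrogen N9 and O6 on C2. Two bonds to hydrogen form, O10-H9 and H5-O6, and two break, N5-H5 and N9-H9. The step is a proton relay through 2-pyridone that turns a zwitterionic tetrahedral adduct into the neutral form.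

The forecaster reasoned that neutralising both charges should be strongly downhill. It pictured a tight reactant arrangement with both protons pre-aligned in a cyclic array. It assumed that little heavy-atom reorganisation would be needed, so it judged that the free energy barrier should be kept down. The forecaster expected a concerted but asynchronous transfer. It reasoned that the alkoxide would be the strongest driving force, so H9 should move first and H5 should come after it. H5 should belong mainly to N5 at this early transition state. The forecaster thought that the N5-H5 bond would be stretched beyond its normal length by the close contact with O6. The forming H5-O6 contact should be short, but it should be clearly longer than N5-H5.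

Now we turn to what the calculation holds. Energies and coordinates were obtained with a neural network potential, OrbMol v2. The measure is gas-phase free energy (Grimme's treatment of low modes, 1 atm and 298 K), from the path's first minimum; in that minimum the molecules lie together as one complex.

Let us take the energies. Across the step we read a reaction energy of 2.0 kcal/mol, between the path's two minima, where the products lie together as one complex. At this level, and between these minima, the guess of a strongly downhill step did not hold. The climb comes out as a barrier of 5.0 kcal/mol. The blind forecast of 3.0 kcal/mol for the barrier came out 2.0 kcal/mol too low. One arrangement and conformer of the partners was followed, and a lower one may exist.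

Next come the bonds around H9. In the reactant, N9 holds it with N9-H9 at 1.04 Å at the path's reactant end. The saddle point has N9-H9 of length 1.52 Å in the transition structure, beside an O10-H9 distance of 1.06 Å in the transition state. In the product, O10 holds it with an O10-H9 distance of 1.00 Å at the product end. GFN2-xTB yielded the bond orders, of Wiberg's kind. For this pair the transition state carries a bond order of 0.66 for O10-H9 at the transition state and a bond order of 0.20 for N9-H9. Two carbon-oxygen bonds belong on the board as well, with a bond order of 1.08 for C4-O10 and a bond order of 1.31 for O6-C2.

Now the other proton, H5. In the reactant, N5 holds it with N5-H5 at 1.04 Å at the reactant end. The transition state shows an N5-H5 separation of 1.19 Å at the saddle. The guess of 1.15 Å for N5-H5 was 0.04 Å too short. Setting the two nitrogen contacts side by side, N5-H5 at the saddle point, 1.19 Å, is shorter than N9-H9, 1.52 Å. For the pair around H5, the saddle point carries a bond order of 0.55 for N5-H5 in the transition state and a bond order of 0.33 for H5-O6.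

That leaves the oxygen side of H5. The product has H5-O6 of length 1.00 Å at the path's end. The transition state has H5-O6 at 1.32 Å at the transition state. The forecast of 1.45 Å for H5-O6 ended up 0.13 Å too long. The potential was built to copy ωB97M-V in def2-TZVPD. A fit to DFT on steps of this kind lowered the energy of the saddle point by three tenths of a kcal/mol.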